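In `COC(=O)C[NH2+:8][BH3-:3].C[N:4]=[CH2:5]>>COC(=O)C[NH:8][BH2:3].C[NH:4][CH3:5]`, the bonds to be made are H8-N4 and H3-C5, and the bonds to be broken are H8-N8 and B3-H3. The step drawn here, read from left to right, is a transfer of two hydrogens from an amine borane to an imine.

Which molecule brings the two hydrogens? It is `COC(=O)C[NH2+:8][BH3-:3]`, in which N8 is bonded to B3, to H8, to one further hydrogen and to a methylene carbon that bears the methyl ester group. B3 holds three hydrogens, H3 among them. As drawn, N8 has a formal positive charge and B3 a formal negative charge.

Which molecule takes them up? It is `C[N:4]=[CH2:5]`, with a methyl group on N4 and a double bond between N4 and C5, which is a methylene end.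

Where does each hydrogen go? H8 passes from N8 to N4, and H3 passes from B3 to C5. C5-N4 drops to a single bond.

What stands on the right of the arrow? In `COC(=O)C[NH:8][BH2:3]`, N8 is bonded to B3 and keeps one hydrogen, B3 holds two hydrogens, and neither atom has a formal charge. In `C[NH:4][CH3:5]`, N4 is bonded to the former H8 and to two methyl groups, and C5 with the former H3 on it is one of these.

The structures are the gas-phase ones throughout, and a solvent model is laid on them in single-point calculations; the barriers told here are electronic energies, all at B3LYP-D3(BJ)/def2-SVP; each barrier stands above the separated molecules. For this step the calculation gives a barrier of 5.2 kcal/mol in the gas phase and of 9.6 kcal/mol in a conductor-like polarizable continuum model of toluene, a shift of +4.4 kcal/mol with the change of medium. With 117 steps of this class counted, this change of medium moves the barrier by +5.2 kcal/mol in the median; +3.7 kcal/mol to +6.1 kcal/mol covers eight of ten steps; this step, itself counted, lies within that span. Where a further step of this class comes in, the class's rule gives that step's barrier in the conductor-like model of toluene as the one in the gas phase plus 5.2 kcal/mol; the margin on that is 1.5 kcal/mol (so far does the span reach from its median); the margin is as wide as the shift scatters in the class and says nothing of a model's accuracy. This step's barrier by the rule is 5.2 kcal/mol plus 5.2 kcal/mol, which is 10.4 kcal/mol, and the calculation in the conductor-like model of toluene has 9.6 kcal/mol, and that leaves 0.8 kcal/mol, inside the margin; had nothing been added, 4.4 kcal/mol would lie between the two. B3LYP-D3(BJ)/def2-SVP puts this step's gas-phase barrier too low: on the same geometries ωB97M-V/def2-TZVP gives 13.5 kcal/mol.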